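`c1ccc(O[C:4](/[CH:5]=[CH:2]\[CH:7]=[CH2:8])=[CH2:1])cc1>>c1ccc(O[C:4]2=[CH:5][CH:2]=[CH:7][CH2:8][CH2:1]2)cc1`

`c1coc([C:4](/[CH:5]=[CH:2]\[CH:7]=[CH2:8])=[CH2:1])c1>>c1coc([C:4]2=[CH:5][CH:2]=[CH:7][CH2:8][CH2:1]2)c1`

Taken from left to right as drawn, each of the two reactions is a 6 pi electrocyclic ring closure.

One swap separates the two structures, the group on C4. The phenoxy member has a phenoxy group there, bonded to C4 through its oxygen; the 2-furyl member has a 2-furyl group there, bonded to C4 through the furan carbon next to the ring oxygen.

Left-hand side, both members: an open-chain triene, read along the chain as C1, C4, C5, C2, C7, C8, with double bonds at C4-C1, C2-C5 and C8-C7. Right-hand side, both members: a six-membered carbon ring with two double bonds. The new bond is C8-C1, which closes the ring between the two methylene ends. What is gone is the three double bonds of the chain: C4-C1, C2-C5 and C8-C7 each drop to a single bond, with no atom pair parted. C5-C4 and C7-C2 each rise to a double bond.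

The changed group stands on C4 on both sides, directly on an atom whose bonds change. On the left, C4 is the substituted carbon of a chain-end double bond; on the right, it is a ring carbon, one bond from C1, an end of the new bond.

Right-hand side less left-hand side, taken between the reactant and the product, each at its lowest located minimum: that is either member's reaction energy; two reaction energies within 1.0 kcal/mol of each other are too close to call; otherwise the more negative one is named as the lower; reactants and products keep the structures optimised at B3LYP-D3(BJ)/def2-SVP, at whichever level their energy is computed; the four reaction energies are electronic energies, computed for the gas phase.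

The phenoxy member has a reaction energy of -17.8 kcal/mol at B3LYP/def2-SVP, the 2-furyl member one of -22.0 kcal/mol, so that the 2-furyl member lies 4.2 kcal/mol lower.

At B3LYP-D3(BJ)/def2-SVP, -19.0 kcal/mol is computed as the reaction energy of the phenoxy member, -23.1 kcal/mol as that of the 2-furyl member; the two differ by 4.1 kcal/mol, with the 2-furyl member the lower.

The 2-furyl member's reaction energy less the phenoxy member's equals the energy of an exchange on paper, in which the 2-furyl member's reaction runs forwards and the phenoxy member's backwards.

From B3LYP/def2-SVP to B3LYP-D3(BJ)/def2-SVP, -1.2 kcal/mol is the shift of the phenoxy member's reaction energy and -1.1 kcal/mol that of the 2-furyl member's; that takes the difference from -4.2 kcal/mol to -4.1 kcal/mol: a change of 0.1 kcal/mol.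

For this class the count runs over 146 pairs, which draw on 97 reactions: by size, reaction energies shift by 0.8 kcal/mol in the median and differences change by 0.3 kcal/mol; eight in ten differences change by no more than 1.0 kcal/mol; of 98 pairs with a lower member at B3LYP/def2-SVP, that member is still the lower at B3LYP-D3(BJ)/def2-SVP in 95, the other one in none, and the call is too close in 3; this pair is one of the pairs counted for the class.

For one more pair from the class, take the difference at B3LYP-D3(BJ)/def2-SVP to be its value at B3LYP/def2-SVP: within 1.0 kcal/mol of that value eight times out of ten; in 95 of the 98 ranked pairs the lower member stays the same; single reaction energies are shifted at least twice as much, 0.8 kcal/mol against 0.3 kcal/mol in the median; what is measured is the change of level, not the error of either level.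

This pair's own difference changes by 0.1 kcal/mol between the two settings, within the rule's 1.0 kcal/mol; the 2-furyl member stays the lower member, at B3LYP/def2-SVP and at B3LYP-D3(BJ)/def2-SVP.

How often such an estimate holds was counted on some computed cases of the class; for further cases it may hold less often.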